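Which bonds change in the step `C/[N:9]=[N+:8](\C)[N-:2]C(=O)C(F)(F)F.C[Se][CH:5]=[CH2:1]>>C[Se][C@@H:5]1[N:9](C)[N:8](C)[N:2](C(=O)C(F)(F)F)[CH2:1]1`, and what barrier does it have? Methyl groups sit on N9 and on N8, a trifluoroacetyl group sits on N2, a methylseleno group sits on C5, and C1 is a methylene end with two hydrogens. As drawn, from left to right, this step is a 1,3-dipolar cycloaddition of an azimine to an alkene. The azimine `C/[N:9]=[N+:8](\C)[N-:2]C(=O)C(F)(F)F` is an open chain of three nitrogens, N9, N8 and N2. N9 carries no formal charge and is double-bonded to N8, which carries the formal positive charge; N8 is singly bonded to N2, which carries the formal negative charge. N2 is bonded directly to the carbonyl carbon of the trifluoroacetyl group, and that carbon also holds the trifluoromethyl group. The alkene `[CH2:1]=[CH:5][Se]C` has one carbon-carbon double bond, C5-C1; C5 holds one hydrogen and is bonded to selenium, and the selenium carries a methyl group. Two bonds form: N9-C5 joins one end of the nitrogen chain to the carbon that bears selenium, and N2-C1 joins the other end to the methylene carbon. N9-N8 drops to a single bond, and C5-C1 drops to a single bond. The new ring in the product `C[Se][C@H:5]1[CH2:1][N:2](C(=O)C(F)(F)F)[N:8](C)[N:9]1C` has five atoms, three nitrogens in a row and two carbons. N9 and N8 each still bear their methyl group, N2 its trifluoroacetyl group, and the formal charges are gone; C5 now bears selenium, N9 and one hydrogen, and is a stereocentre, while C1 is a ring methylene bonded to N2. On geometries from B3LYP-D3(BJ)/def2-SVP throughout: electronic energies in the gas phase, with barriers from the separated molecules. At B3LYP/def2-SVP this step's barrier is 15.0 kcal/mol, at B3LYP-D3(BJ)/def2-SVP 3.0 kcal/mol: a move by -12.0 kcal/mol. Over 154 steps of the class, computed alike, that change has a median of -10.3 kcal/mol; its middle eight tenths run from -11.6 kcal/mol to -8.5 kcal/mol: this step lies under the lower end of that span. For a next step of this class computed alike: add the class's median to the barrier at B3LYP/def2-SVP and allow for 1.8 kcal/mol: so near the sum came to the barrier at B3LYP-D3(BJ)/def2-SVP in eight of ten or more of these steps. Held against this step: the sum, 4.7 kcal/mol, lies 1.7 kcal/mol from the barrier at B3LYP-D3(BJ)/def2-SVP, 3.0 kcal/mol: inside the allowance. On the same geometries the more reliable ωB97M-V/def2-TZVP gives this step a barrier of 11.4 kcal/mol.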